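`N[C:6](O)=[O:9].C/[CH:4]=[CH:5]/C`

Carbamic acid brings C6, which carries an amino group and a hydroxyl group and is doubly bonded to O9; trans-butene brings C4 and C5, doubly bonded to each other, each with one methyl group and one hydrogen: `N[C:6](O)=[O:9].C/[CH:4]=[CH:5]/C>>C[C@@H:4]1[C@:6](N)(O)[O:9][C@H:5]1C`. The bonds that change in this step: a carbon-carbon bond forms, a carbon-oxygen bond forms, a carbon-carbon double bond becomes a single bond and a carbon-oxygen double bond becomes a single bond; the members of its class, steps that start from two molecules, drawn from a public data set and recomputed here, share this pattern. In the steps of one class the same bonds change and the same ones share an atom; the members have at most 10 non-hydrogen atoms.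

Which atoms of the two molecules become joined? C4 meets C6, and C4-C6 forms as a new bond. C5 meets O9, and C5-O9 forms as a new bond. Two bonds form, and each links one molecule to the other.

What becomes of the two double bonds? C5-C4 drops to a single bond, and C6-O9 drops to a single bond. At the saddle point, C4, C6, O9 and C5 make up a ring of four atoms.

What is new in the product? It is an oxetane, with a ring of four atoms and O9 as the ring oxygen between C5 and C6. C6 now bears the amino group, the hydroxyl group, O9 and C4. C4 bears its methyl group, a hydrogen, C5 and C6, while C5 bears its methyl group, a hydrogen, C4 and O9.

Barriers from the separated molecules, in electronic energy, in the gas phase, on geometries optimised at B3LYP-D3(BJ)/def2-SVP. This step's barrier is 67.6 kcal/mol at B3LYP/def2-SVP and 61.2 kcal/mol at B3LYP-D3(BJ)/def2-SVP: it moves by -6.4 kcal/mol. Eight of ten of the 193 steps of its class computed alike show a move between -7.1 kcal/mol and -4.8 kcal/mol, with a median of -5.7 kcal/mol: this step lies inside that span. For a next step computed alike expect the barrier at B3LYP-D3(BJ)/def2-SVP within 1.4 kcal/mol of its barrier at B3LYP/def2-SVP plus the class's median: of the steps counted, eight of ten or more bear that out. With nothing added this step's barrier at B3LYP/def2-SVP lies 6.4 kcal/mol from the one at B3LYP-D3(BJ)/def2-SVP; the class's median brings it to 61.9 kcal/mol, which is 0.7 kcal/mol off: within the allowance. The 193 steps counted include this step.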